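The problem is this reaction: `[CH2:2]=[CH2:7].C=[N+:5](N(C)N)[O-:9]>>[O:9]1[CH2:2][CH2:7]1.C=[N:5]N(C)N`. How high is the barrier, and what is the reaction energy?

The RGD1 data set gives the saddle point and the energies: electronic energies at B3LYP-D3/TZVP in the gas phase, each side as the set optimised it, each molecule on its own. Ours, on the set's geometries, are the bond orders (Wiberg, IAO basis) and the IAO charges, at B3LYP-D3(BJ)/def2-SVP. The set assigned the saddle point to this reaction with a trained classifier, and it reports no path followed from it at a DFT level.

Which bonds change? In the reactants, O9 sits on N5 and bears a formal negative charge, while N5 bears a formal positive one. C2 and C7 are the two carbons of the alkene `[CH2:2]=[CH2:7]`. In the products, O9 is bonded to both carbons in a three-membered ring, and N5 has no oxygen. So C7-O9 forms, C2-O9 forms, and O9-N5 breaks.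

How willing is this oxygen to be handed over? The forecaster reasoned that a negatively charged oxygen should be a poor electrophilic donor. It thought that the bond from nitrogen to oxygen should be fairly strong through conjugation with the methylene carbon. The forecaster argued that the amino-substituted nitrogen next to N5 would make the oxygen less electrophilic again, and that the unactivated alkene would offer no help. The forecaster concluded that the barrier should be high.

What kind of transition state goes with that? The forecaster expected substantial cleavage of the bond from nitrogen to oxygen. It expected C2-O9 to be the shorter or near-symmetric contact of the two.

Now the geometry. The optimised saddle point has 2.04 Å for C7-O9 and 1.99 Å for C2-O9 and 1.77 Å for O9-N5 at the transition state. For the contact to carbon, the forecast of 1.85 Å for C2-O9 came out 0.14 Å too short, which counts as a hit. The forecast of 1.85 Å for O9-N5 came out 0.08 Å too long, which counts as a hit.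

How far has each bond come? By bond order, O9-N5 stands at 59% of its change in bond order, and C2-O9 stands at 39% of its change in bond order. For the two carbon contacts, at the transition state, C2-O9 and C7-O9 are about equally far along.

How high is the climb? The calculation finds a barrier of 45.0 kcal/mol above the separate reactants. On this energy, the blind forecast of 57.0 kcal/mol for the barrier came out 12.0 kcal/mol too high.

What of the products? The two sides differ by a reaction energy of -18.1 kcal/mol. The back reaction has a reverse barrier above the separate products that comes to 63.1 kcal/mol.

In short: a barrier of 45.0 kcal/mol above the separate reactants at B3LYP-D3/TZVP; a reaction energy of -18.1 kcal/mol at B3LYP-D3/TZVP. A second calculation, at the more reliable ωB97M-V/def2-TZVP//B3LYP-D3(BJ)/def2-SVP and with each molecule at its lowest located minimum, gives this step a forward barrier of 55.7 kcal/mol.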